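The bonds to be made and broken carry their atom labels in `C[CH:4]1[NH:3][C:7](=O)[C:5]1(C)N>>C/[CH:4]=[C:5](\C)N.O=[C:7]=[NH:3]`: C5-C7, C4-N3, C5-C4 and N3-C7. A carbon-carbon bond breaks, a carbon-nitrogen bond breaks, a carbon-carbon single bond becomes a double bond and a carbon-nitrogen single bond becomes a double bond: this pattern the step shares with the other members of its class, steps that start from one molecule, all from two public data sets, all recomputed at one level. Membership goes by the changing bonds and by which of them share an atom, not by what else the molecule bears; the largest member has 9 non-hydrogen atoms. The reactant `C[CH:4]1[NH:3][C:7](=O)[C:5]1(C)N` is a beta-lactam whose ring runs from C4 through N3 and C7 to C5 and closes back on C4. C7 is the carbonyl carbon of the amide group, and N3, its nitrogen, bears one hydrogen. C4 bears a methyl group and one hydrogen, and C5, which carries no hydrogen, bears a methyl group and an amino group. C5-C7 breaks and C4-N3 breaks; these two ring bonds share no atom, so the ring comes apart into two molecules. C5-C4 rises to a double bond in the enamine `C/[CH:4]=[C:5](\C)N`, and the amino group now stands on an alkene carbon, C5, with the methyl group beside it, while C4 bears a methyl group and a hydrogen at the other end. N3-C7 rises to a double bond in `[NH:3]=[C:7]=O`, isocyanic acid, where C7 now bears two double bonds, one to N3 and one to its oxygen, and N3 bears its one hydrogen. One level throughout, B3LYP-D3(BJ)/def2-SVP, gas phase, geometries and harmonic frequencies included; in this class one molecule passes through the saddle point; each barrier is taken from the minimum at the reactant end of the path. At absolute zero the vibrations still hold energy, the zero-point energy; its change up to the saddle point corrects the electronic barrier. This step's barrier is 49.0 kcal/mol in electronic energy and 46.3 kcal/mol with zero-point energy: a correction of -2.7 kcal/mol. Among 77 steps of this class the correction runs from -3.9 kcal/mol to -1.9 kcal/mol in four cases of five, with -3.1 kcal/mol as its median; the step told here lies inside that range. With 3.1 kcal/mol taken off, the electronic barrier met the barrier with zero-point energy within 1.2 kcal/mol in at least four of five counted steps; the same serves for a further step of the class. What the median correction gives here, 45.9 kcal/mol, misses the computed 46.3 kcal/mol by 0.4 kcal/mol: inside the margin.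

How often such an estimate holds was counted on some computed cases of the class; for further cases it may hold less often.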